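`C=C[C:2]#[N+:4][O-:7].C/[CH:6]=[N:3]/c1ccc(Cl)cc1`

Read off the structures, a vinyl group stands on C2 of one reactant and a para-chlorophenyl group stands on N3 of the other: `C=C[C:2]#[N+:4][O-:7].C/[CH:6]=[N:3]/c1ccc(Cl)cc1>>C=C[C:2]1=[N:4][O:7][C@H:6](C)[N:3]1c1ccc(Cl)cc1`. The step drawn here, read from left to right, is a 1,3-dipolar cycloaddition of a nitrile oxide to an imine.

One reactant, `C=C[C:2]#[N+:4][O-:7]`, is the nitrile oxide, in which C2 is triply bonded to N4; N4 bears a formal positive charge and O7 a formal negative charge. The other, `C/[CH:6]=[N:3]/c1ccc(Cl)cc1`, is the imine, with a methyl group on C6 and the double bond N3-C6 drawn in one defined configuration. On the product side stands a single molecule, `C=C[C:2]1=[N:4][O:7][C@H:6](C)[N:3]1c1ccc(Cl)cc1`, which contains a ring of five atoms: C2, N3, C6, O7 and N4 in that order. Two bonds form. C2-N3 joins the carbon of the nitrile oxide to the nitrogen of the imine, and O7-C6 joins the oxygen of the nitrile oxide to the carbon of the imine. Neither reactant comes apart, and every atom of both appears in the product. What is gone is multiple bonding: C2-N4 drops to a double bond, and N3-C6 drops to a single bond. The formal charges on N4 and O7 are absent from the product as drawn. Neither reactant is drawn with a stereocentre, whereas C6 in the product is one, drawn in a single configuration.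

A reaction energy here is the product side's energy less the reactant side's, taken between the separate, relaxed molecules of the two sides; the class is one in which two molecules become one; geometries, harmonic frequencies and energies are all computed at B3LYP-D3(BJ)/def2-SVP in the gas phase; 298.15 K, every species an ideal gas at 1 atm. The electronic reaction energy of this step, -38.8 kcal/mol, becomes -20.6 kcal/mol in free energy: the correction amounts to +18.2 kcal/mol. The entropy term alone comes to +15.2 kcal/mol: the product is one molecule where two moved and turned freely, and that motion is now vibration; the rest of the correction, +3.0 kcal/mol, is zero-point energy and thermal enthalpy. Leaving the class aside and counting all 22,021 computed steps in which two molecules become one, none larger than 28 non-hydrogen atoms, the corrections centre on a median of +18.1 kcal/mol, with four in five between +16.1 kcal/mol and +19.7 kcal/mol; for a similar step of a class not counted here: add 18.1 kcal/mol to its electronic reaction energy; margin 2.0 kcal/mol. That count is mostly of cycloadditions, though, and a whole class of any kind can lie outside its margin, often at about 15 kcal/mol. In this one class 74 steps are counted: median correction +17.5 kcal/mol, four fifths of them between +16.3 kcal/mol and +18.8 kcal/mol; this step lies inside that range. On a further step of the class the estimate of the reaction energy in free energy is its electronic reaction energy plus 17.5 kcal/mol, give or take 1.3 kcal/mol, as far as that range reaches from the median; both margins are on the correction between the two kinds of energy, neither on the level's own error. Worked on this step, the rule by the count of molecules gives -20.7 kcal/mol; computed: -20.6 kcal/mol; 0.1 kcal/mol apart, inside the count's margin of 2.0 kcal/mol. By the class's rule the estimate is -38.8 kcal/mol plus 17.5 kcal/mol, or -21.3 kcal/mol: a gap of 0.7 kcal/mol to the computed -20.6 kcal/mol, inside that rule's margin of 1.3 kcal/mol; of the two the rule by the count of molecules lands nearer.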